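`[CH:9]#[N+:4][S-:5].CC(=O)O[CH:1]=[C:8](C)C>>CC(=O)O[C@@H:1]1[CH:9]=[N:4][S:5][C:8]1(C)C`

`FC(F)[C:9]#[N+:4][S-:5].CC(=O)O[CH:1]=[C:8](C)C>>CC(=O)O[C@H:1]1[C:9](C(F)F)=[N:4][S:5][C:8]1(C)C`

The two reactions drawn here belong to one class: read from left to right, each is a 1,3-dipolar cycloaddition of a nitrile sulfide to an alkene.

The single change between the two structures is the group on C9: a hydrogen atom in the hydrogen member, a difluoromethyl group in the difluoromethyl member. Everything else in the reactants is common to both. The nitrile sulfide is an open chain of C9, N4 and S5, drawn with a triple bond from C9 to N4, a formal positive charge on N4 and a formal negative charge on S5. Its partner is an alkene with a double bond between C1 and C8; C1 carries one hydrogen atom and an acetoxy group bound through oxygen, and C8 carries two methyl groups. In both members two bonds form, C9-C1 and S5-C8, and no bond breaks. C1-C8 drops to a single bond, and C9-N4 is drawn as a double bond in the product. The varied group stands directly on C9, one of the atoms that gains a new bond. Each product holds a five-membered ring of three carbons, one nitrogen and one sulfur. Around that ring run C1, C9, N4, S5 and C8, with the acetoxy group on C1, the two methyl groups on C8 and the varied group still on C9.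

A barrier means, for both members, the height above the separated molecules; each structure is the one optimised at B3LYP-D3(BJ)/def2-SVP, whatever the level of its energy; the numbers compared are electronic energies in the gas phase; a gap is called only where it is larger than 1.0 kcal/mol. The hydrogen member's barrier stands at 6.5 kcal/mol and the difluoromethyl member's at 2.9 kcal/mol at B3LYP-D3(BJ)/def2-SVP; the gap is 3.6 kcal/mol, and the lower barrier is the difluoromethyl member's. At B3LYP-D3(BJ)/def2-TZVP, the hydrogen member has a barrier of 9.1 kcal/mol and the difluoromethyl member one of 7.2 kcal/mol, a gap of 1.9 kcal/mol with the difluoromethyl member as the lower. The change from B3LYP-D3(BJ)/def2-SVP to B3LYP-D3(BJ)/def2-TZVP moves the hydrogen member's barrier by +2.6 kcal/mol and the difluoromethyl member's by +4.3 kcal/mol: the gap (the difluoromethyl member's barrier less the hydrogen member's) goes from -3.6 kcal/mol to -1.9 kcal/mol and so moves by 1.7 kcal/mol. For the 522 pairs counted in this class, which 364 reactions make up, 2.7 kcal/mol is the median size of a barrier's move and 0.4 kcal/mol that of a gap's; eight of ten gaps move by 0.8 kcal/mol or less; among the 284 pairs with a called gap at B3LYP-D3(BJ)/def2-SVP the order is the same at B3LYP-D3(BJ)/def2-TZVP for 254, the other way round for none and too close to call for 30; the count takes in this pair too. With a further pair of the class in view, take the gap at B3LYP-D3(BJ)/def2-SVP as the estimate of the gap at B3LYP-D3(BJ)/def2-TZVP, usually to within 0.8 kcal/mol; a barrier by itself moves by 2.7 kcal/mol in the median, at least twice as far as a gap (0.4 kcal/mol); these numbers leave aside how near either level comes to the truth. With 1.7 kcal/mol, the move of this pair's gap lies beyond the allowance of 0.8 kcal/mol; and the order stands: the lower barrier is the difluoromethyl member's at B3LYP-D3(BJ)/def2-SVP and at B3LYP-D3(BJ)/def2-TZVP.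

How often such an estimate holds was counted on some computed cases of the class; for further cases it may hold less often.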